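`FC(F)(F)OC[C:6]1([Cl:9])[N:7]=[N:2]1>>FC(F)(F)OC[C:6][Cl:9].[N:7]#[N:2]`

`N#CCC[C:6]1([Cl:9])[N:7]=[N:2]1>>N#CCC[C:6][Cl:9].[N:7]#[N:2]`

Taken from left to right as drawn, the one reaction is a loss of dinitrogen from a diazirine to a carbene and so is the other.

Notes to self, starting with the shared core. In the trifluoromethoxy member and the cyanomethyl member alike, the left-hand side is one molecule built on a three-membered ring of one carbon and two nitrogens, and the ring carbon carries a chlorine and a methylene. By label, the ring carbon is C6, its chlorine is Cl9, and the ring nitrogens are N7 and N2, joined to each other by a double bond. Each right-hand side is two separate molecules: dinitrogen, made of N7 and N2, and a chain ending in C6, whose neighbours are now Cl9 and the methylene. In both members C6-N7 and C6-N2 break, so the ring is gone, and N7-N2 rises to a triple bond. That third bond between the nitrogens is the one bond the right-hand side has and the left-hand side lacks.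

The one change sits on the methylene. The trifluoromethoxy member has a trifluoromethoxy group there, attached through its oxygen. The cyanomethyl member has a cyanomethyl group there, attached through its own methylene carbon, which carries the cyano group. On both sides of each reaction, the methylene stands between this group and C6.

Reactants and products keep the structures optimised at B3LYP-D3(BJ)/def2-SVP, at whichever level their energy is computed; gas phase and electronic energy are common to the four reaction energies; lower means more negative or less positive, and a lower member is named only where the two differ by more than 1.0 kcal/mol; one definition serves both members: right-hand side less left-hand side, taken between the separate, relaxed molecules of the two sides.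

At B3LYP-D3(BJ)/def2-SVP the reaction energy of the trifluoromethoxy member is 11.7 kcal/mol and that of the cyanomethyl member 14.2 kcal/mol; the trifluoromethoxy member's reaction energy is the lower of the two, by 2.5 kcal/mol.

At B3LYP-D3(BJ)/def2-TZVP, 3.6 kcal/mol is computed as the reaction energy of the trifluoromethoxy member, 6.7 kcal/mol as that of the cyanomethyl member; the difference comes to 3.1 kcal/mol, and the lower value belongs to the trifluoromethoxy member.

On paper, the cyanomethyl member's reaction forwards and the trifluoromethoxy member's backwards add up to an exchange, whose energy is the cyanomethyl member's reaction energy less the trifluoromethoxy member's.

Between B3LYP-D3(BJ)/def2-SVP and B3LYP-D3(BJ)/def2-TZVP the shifts in reaction energy are -8.1 kcal/mol for the trifluoromethoxy member, -7.5 kcal/mol for the cyanomethyl member; with its sign, the difference is +2.5 kcal/mol before and +3.1 kcal/mol after the change, 0.6 kcal/mol apart.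

The count for this class covers 102 pairs built from 78 reactions: a reaction energy shifts by 7.7 kcal/mol in the median, a difference by 0.4 kcal/mol (sizes only); eight in ten differences change by 0.8 kcal/mol at most; for the 64 pairs that can be ranked at B3LYP-D3(BJ)/def2-SVP, the ranking at B3LYP-D3(BJ)/def2-TZVP is the same in 55, reversed in none and too close to call in 9; this pair is part of that count.

If a further pair from the class is to be judged, estimate the difference at B3LYP-D3(BJ)/def2-TZVP by the one at B3LYP-D3(BJ)/def2-SVP; eight times out of ten the two lie within 0.8 kcal/mol; in 55 of the 64 ranked pairs the lower member stays the same; the 0.4 kcal/mol of a difference compares with 7.7 kcal/mol for a reaction energy on its own: at least double; agreement between the two settings is counted; the accuracy of either level is a separate matter.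

Held against that rule, this pair's difference changes by 0.6 kcal/mol, within the rule's 0.8 kcal/mol; at B3LYP-D3(BJ)/def2-SVP as at B3LYP-D3(BJ)/def2-TZVP, the lower reaction energy belongs to the trifluoromethoxy member.

How often such an estimate holds was counted on some computed cases of the class; for further cases it may hold less often.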